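What does the drawing of `[CH:4]#[N+:9][CH2-:2].COC(OC)/[CH:6]=[CH:7]\C>>COC(OC)[C@@H:6]1[CH:4]=[N:9][CH2:2][C@@H:7]1C` actually show? C4 carries one hydrogen and is triple-bonded to N9, which bears the positive charge. C2 is a methylene end with the negative charge. On the alkene, C6 carries an acetal carbon with two methoxy groups, and C7 carries a methyl group. The new bonds are C4-C6 and C2-C7. C6-C7 drops to a single bond, and C4-N9 drops to a double bond. The product `COC(OC)[C@@H]1C=NC[C@@H]1C` has a five-membered ring.

As drawn, from left to right, this step is a 1,3-dipolar cycloaddition of a nitrile ylide to an alkene.

How high should the climb be? The forecaster reasoned that the dipole itself would decide this. It expected a small gap between the dipole's filled frontier orbital and the empty alkene orbital. It thought the bent dipole would be preorganized for bond formation. The forecaster judged that the methyl and acetal groups would not lower the barrier much. It expected some added cost because both ends of the dipole would have to approach substituted carbons.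

And how far down should the step go? The forecaster reasoned that two strong sigma bonds would replace the alkene pi bond and the high-energy ylide. It concluded that the step should be strongly exothermic. It expected the cis contact of the methyl and acetal groups in the product to take some of that back. It thought the lost conjugation of the acetal carbon should take some more, but that premise is mistaken: this carbon is saturated and was never conjugated with the alkene.

Before any height can be tested, its terms have to be fixed. Energies are given in electronic energy at ωB97M-V/def2-TZVP//B3LYP-D3(BJ)/def2-SVP in the gas phase and a barrier is counted from the separated molecules, unless something else is named.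

So what is the height? The calculation arrives at a barrier that comes to 7.3 kcal/mol in electronic energy above the separated molecules at ωB97M-V/def2-TZVP//B3LYP-D3(BJ)/def2-SVP in the gas phase. The blind forecast of 8.0 kcal/mol for the barrier in electronic energy above the separated molecules at ωB97M-V/def2-TZVP//B3LYP-D3(BJ)/def2-SVP in the gas phase lies 0.7 kcal/mol over the calculated value and counts as a hit.

A sceptic then asks whether that zero is the only one available. The two partners also form a complex, and that second count yields a barrier that comes to 10.9 kcal/mol in electronic energy above the complex of the two partners at ωB97M-V/def2-TZVP//B3LYP-D3(BJ)/def2-SVP in the gas phase. How far apart do the two zeros lie?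

Counted from the complex of the two partners the barrier in electronic energy at B3LYP-D3(BJ)/def2-SVP in the gas phase is 5.7 kcal/mol higher than counted from the separated molecules. The depth of the complex is no sharp number here: in a double-zeta basis close partners borrow each other's basis functions, and that lowers both the complex and the transition state by a few kcal/mol against the separated molecules.

What happens when the geometries stay fixed and the method is exchanged? The barrier in electronic energy above the separated molecules in the gas phase, always with the saddle point and the minima on both sides as optimised at B3LYP-D3(BJ)/def2-SVP, comes to 5.3 kcal/mol at B3LYP-D3(BJ)/def2-SVP, 6.1 kcal/mol at M06-2X/6-311+G(d,p), 4.6 kcal/mol at PBE0-D3(BJ)/def2-SVP and 7.3 kcal/mol at ωB97M-V/def2-TZVP. What does the first alternative do to the geometry's own value? Set against B3LYP-D3(BJ)/def2-SVP, M06-2X/6-311+G(d,p)//B3LYP-D3(BJ)/def2-SVP moves the barrier, counted from the separated molecules, by 0.8 kcal/mol: the two values count as about the same; both barriers are in electronic energy in the gas phase. And the second alternative? Set against B3LYP-D3(BJ)/def2-SVP, PBE0-D3(BJ)/def2-SVP//B3LYP-D3(BJ)/def2-SVP moves the barrier, counted from the separated molecules, by 0.7 kcal/mol: the two values count as about the same; both barriers are in electronic energy in the gas phase.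

What of a surrounding medium? At B3LYP-D3(BJ)/def2-SVP, in electronic energy, a conductor-like polarizable continuum model of acetonitrile in place of the gas phase raises the barrier, counted from the separated molecules, by 1.4 kcal/mol, and at B3LYP-D3(BJ)/def2-SVP, in electronic energy, the SMD (solvation model based on density) continuum model of acetonitrile in place of the gas phase raises the barrier, counted from the separated molecules, by 1.3 kcal/mol. A second medium comes next: at B3LYP-D3(BJ)/def2-SVP, in electronic energy, a conductor-like polarizable continuum model of toluene in place of the gas phase moves the barrier, counted from the separated molecules, by 0.8 kcal/mol: the two values count as about the same, and at B3LYP-D3(BJ)/def2-SVP, in electronic energy, the SMD (solvation model based on density) continuum model of toluene in place of the gas phase moves the barrier, counted from the separated molecules, by 0.7 kcal/mol: the two values count as about the same.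

Where does the step lead? The path ends with a -74.8 kcal/mol reaction energy in electronic energy between the minima at the two ends of the path at ωB97M-V/def2-TZVP//B3LYP-D3(BJ)/def2-SVP in the gas phase. The step also has a -65.8 kcal/mol reaction energy in electronic energy between the minima at the two ends of the path at B3LYP-D3(BJ)/def2-SVP in the gas phase. The two sides show a -78.4 kcal/mol reaction energy in electronic energy between the separate, relaxed molecules of the two sides at ωB97M-V/def2-TZVP//B3LYP-D3(BJ)/def2-SVP in the gas phase. The blind forecast of -52.0 kcal/mol for the reaction energy in electronic energy between the separate, relaxed molecules of the two sides at ωB97M-V/def2-TZVP//B3LYP-D3(BJ)/def2-SVP in the gas phase lies 26.4 kcal/mol over the calculated value.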